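The reactant end of the path holds the two partners of this reaction, and the whole change reads from left to right: `N#C[C:6]#[N+:2][O-:3].COC(=O)[C:9]1=[CH:4]C(=O)C=CC1=O>>COC(=O)[C@@:9]12C(=O)C=CC(=O)[C@@H:4]1[O:3][N:2]=[C:6]2C#N`. The step drawn here, read from left to right, is a 1,3-dipolar cycloaddition of a nitrile oxide to an alkene. In the first partner, C6 carries a cyano group and is triple-bonded to N2; N2 bears a formal positive charge and is bonded to O3, which bears a formal negative charge. The second partner is a six-membered ring with two ring carbonyl groups and two carbon-carbon double bonds. One of these double bonds is C9-C4: C9 carries the methyl ester group, and C4 carries a hydrogen. The other double bond is drawn unchanged on the right, and so are both ring carbonyl groups.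

Two bonds form, C6-C9 and O3-C4. C6, N2, O3, C4 and C9 thereby make up a new ring of five atoms, fused to the six-membered ring through C9-C4. C9-C4 drops to a single bond. C6-N2, triple on the left, is double on the right. C9 keeps the ester group and now has four carbon neighbours, C6 keeps the cyano group, and the drawing on the right carries no formal charges.

Two conventions apply from here on. The setting, unless another is named: electronic energy, B3LYP-D3(BJ)/def2-SVP, the gas phase, with a barrier measured from the complex of the two partners. Charges are IAO charges and bond orders are Wiberg bond orders in the IAO basis.

Where on the path does the transition state lie? The transition state lies at 36% of the stretch of the path in which the bonds change. The atoms to look at are those of the two forming bonds, C6 with C9 and O3 with C4: 36% of the way along the stretch of the path in which the bonds change, the electronic energy at B3LYP-D3(BJ)/def2-SVP in the gas phase lies 16.0 kcal/mol above the complex of the two partners; C6-C9 measures 2.20 Å (bond order 0.29), O3-C4 measures 2.21 Å (0.26).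

How high is the barrier on this path? The climb comes out as a barrier that comes to 16.0 kcal/mol above the complex of the two partners, in electronic energy at B3LYP-D3(BJ)/def2-SVP in the gas phase. Beside it stands a barrier that comes to 17.5 kcal/mol above the complex of the two partners, in electronic energy at ωB97M-V/def2-TZVP//B3LYP-D3(BJ)/def2-SVP in the gas phase.

How far have the two forming bonds changed at the transition state? The two forming bonds have made 29% of their change in bond order at the transition state, on average: by that measure (under 40% early, over 60% late) it is early; where it lies on the way, in per cent of the stretch, is another measure. Along the path the bonds change in one stage.

Beyond the transition state, C6, C9, O3 and C4 remain the atoms to look at: 97% of the way along the stretch of the path in which the bonds change, the electronic energy at B3LYP-D3(BJ)/def2-SVP in the gas phase lies 18.1 kcal/mol below the complex of the two partners; C6-C9 measures 1.58 Å (bond order 0.90), O3-C4 measures 1.59 Å (0.83). From the point at 97% of that stretch the energy has 6.1 kcal/mol yet to fall to the minimum at the product end of the path. The calculation gives a reaction energy of -24.2 kcal/mol between the minima at the two ends of the path, in electronic energy at B3LYP-D3(BJ)/def2-SVP in the gas phase. On the same geometries the more reliable ωB97M-V/def2-TZVP gives this step a reaction energy of -36.8 kcal/mol.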